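`COc1cc[c:8](-[c:7]2[n:9][o:4][c:5](=O)[o:3]2)cc1>>COc1cc[c:8]([N:9]=[C:7]=[O:3])cc1.O=[C:5]=[O:4]`

`O=[c:5]1[o:4][n:9][c:7](-[c:8]2ccco2)[o:3]1>>O=[C:5]=[O:4].c1co[c:8]([N:9]=[C:7]=[O:3])c1`

As drawn, from left to right, either reaction is a loss of carbon dioxide from a dioxazolone to an isocyanate (the Lossen type).

The ring that reacts is the same in both reactions: each reactant is a dioxazolone, a five-membered ring of two carbons, two oxygens and one nitrogen. Going round it, C7 is bonded to N9, N9 to O4, O4 to C5, C5 to O3 and O3 back to C7. C5 bears a carbonyl oxygen outside the ring, and C7 bears the group that varies, attached through C8. In both members one bond forms, C8-N9, and three break: C8-C7, N9-O4 and C5-O3. C7-O3 rises to a double bond, and O4-C5 rises to a double bond in the carbon dioxide that departs. The one change is the group on C7. In the 4-methoxyphenyl member it is a benzene ring with a methoxy group on the ring carbon opposite C8; in the 2-furyl member it is a furan ring in which C8 is bonded to the ring oxygen. This group sits directly on the reacting atoms. Its ring atom C8 is bonded to C7 in the reactant and to N9 in the product. The methoxy group lies further off, and the furan oxygen stands next to C8. Each member gives carbon dioxide and an isocyanate with the group on N9.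

A barrier means, for both members, the height above the reactant at its lowest located minimum; no lower barrier is named where the two lie within 1.0 kcal/mol; both kinds of energy are computed on one set of geometries, optimised at B3LYP-D3(BJ)/def2-SVP, with the harmonic frequencies from there; the level B3LYP-D3(BJ)/def2-SVP and the gas phase apply to every barrier here; the free energies are for 298.15 K, each molecule taken as an ideal gas at 1 atm. In electronic energy the calculation gives 41.5 kcal/mol for the 4-methoxyphenyl member and 40.3 kcal/mol for the 2-furyl member; the gap is 1.2 kcal/mol, and the lower barrier is the 2-furyl member's. In free energy, the 4-methoxyphenyl member has a barrier of 36.6 kcal/mol and the 2-furyl member one of 36.4 kcal/mol: 0.2 kcal/mol apart, and so too close to call. The change from electronic energy to free energy moves the 4-methoxyphenyl member's barrier by -4.9 kcal/mol and the 2-furyl member's by -3.9 kcal/mol; the gap between the two, counted as the 2-furyl member's barrier less the 4-methoxyphenyl member's, changes from -1.2 kcal/mol to -0.2 kcal/mol, by 1.0 kcal/mol. Over 269 counted pairs, made of 190 reactions of this class, the median size of a barrier's move is 4.3 kcal/mol, that of a gap's move 0.2 kcal/mol; 0.5 kcal/mol or less is the move of eight gaps in ten; among the 63 pairs with a called gap in electronic energy the order is the same in free energy for 36, the other way round for none and too close to call for 27; the count takes in this pair too. For a further pair of this class, the estimate of the gap in free energy is the gap in electronic energy, to within 0.5 kcal/mol in eight cases of ten; the barriers themselves move at least twice as far: 4.3 kcal/mol in the median against 0.2 kcal/mol; these numbers leave aside how near the harmonic treatment comes to the truth. Worked on this pair: a move of 1.0 kcal/mol, beyond the allowance of 0.5 kcal/mol; the 2-furyl member has the lower barrier in electronic energy; in free energy the two are too close to call.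

How often such an estimate holds was counted on some computed cases of the class; for further cases it may hold less often.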